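In `COC[C:6]1=[CH:9][C@@:7]2(C)[N:10]=[N:5][C@@H:4]1[N:2]=[N:11]2>>COC[c:6]1[cH:4][n:5][n:10][c:7](C)[cH:9]1.[N:2]#[N:11]`, two bonds have to break, C7-N11 and N2-C4, and the drawing joins no two atoms that were apart. N2 and N11 leave as dinitrogen, `N#N`, and what stays behind is `COCc1cnnc(C)c1`. The ring of that product has six members.

What has to be known about the reactant to follow this? Its skeleton, to begin with. C4 and C7 are the bridgeheads, and three bridges of two atoms each run between them: C6 and C9, N5 and N10, N2 and N11, each pair drawn with a double bond. Take away the third bridge and the other two stay joined through C4 and C7. C7-N10 and C4-N5 are drawn single in the reactant, N5-N10 double, and all three stand in the new ring. C7-C9 and C4-C6 stand in it as well. Every member shares this frame, with a methyl group on C7 and a hydrogen on C4.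

What differs is the group on C6, the carbon bonded to C4 and C9. C6 itself stands one bond from C4, an end of the breaking N2-C4, and two bonds from C7, an end of the breaking C7-N11. Four members carry carbon at that position: the methoxymethyl group in `COCC1=C[C@]2(C)N=N[C@H]1N=N2`, the tert-butyl group in `CC(C)(C)C1=C[C@]2(C)N=N[C@H]1N=N2`, the ethyl group in `CCC1=C[C@]2(C)N=N[C@H]1N=N2` and the isopropyl group in `CC(C)C1=C[C@]2(C)N=N[C@H]1N=N2`. The fifth, `CCOC1=C[C@]2(C)N=N[C@H]1N=N2`, carries the ethoxy group, with oxygen bonded straight to the ring. Among the four, the attached carbon bears one other non-hydrogen atom in the methoxymethyl and ethyl members, two in the isopropyl member and three in the tert-butyl member.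

Two things are open. Does the group on C6 change the height of the barrier at all, and does anything else change along with it? The drawings cannot say, and a count of energies needs a convention. What follows is electronic energy at ωB97M-V/def2-TZVP on geometries from B3LYP-D3(BJ)/def2-SVP in the gas phase wherever nothing else is named, with each barrier counted from the reactant at its lowest located minimum.

Begin with the methoxymethyl and tert-butyl structures: the barrier in electronic energy above the reactant at its lowest located minimum at ωB97M-V/def2-TZVP//B3LYP-D3(BJ)/def2-SVP in the gas phase for the methoxymethyl member, 2.1 kcal/mol, and that for the tert-butyl member, 2.3 kcal/mol, are about the same. The ethyl and isopropyl structures make a second pair: the barrier in electronic energy above the reactant at its lowest located minimum at ωB97M-V/def2-TZVP//B3LYP-D3(BJ)/def2-SVP in the gas phase for the ethyl member, 2.4 kcal/mol, and that for the isopropyl member, 2.4 kcal/mol, are about the same. That leaves the one structure with oxygen on the ring, and here the calculation finds a barrier for the ethoxy member of 3.3 kcal/mol in electronic energy above the reactant at its lowest located minimum at ωB97M-V/def2-TZVP//B3LYP-D3(BJ)/def2-SVP in the gas phase. How wide is the spread across the five? It comes out as a range of 1.2 kcal/mol between the lowest and the highest value of the barrier in electronic energy above the reactant at its lowest located minimum at ωB97M-V/def2-TZVP//B3LYP-D3(BJ)/def2-SVP in the gas phase in the series. A sceptic also asks for the same span from the energies of the geometry method, and that span is a range of 0.9 kcal/mol between the lowest and the highest value of the barrier in electronic energy above the reactant at its lowest located minimum at B3LYP-D3(BJ)/def2-SVP in the gas phase in the series.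

Does the reaction energy move from member to member along with the barrier? Taking the structures in the same sequence, the methoxymethyl case comes with a reaction energy of -60.6 kcal/mol in electronic energy between the separate, relaxed molecules of the two sides at ωB97M-V/def2-TZVP//B3LYP-D3(BJ)/def2-SVP in the gas phase for the methoxymethyl member. The tert-butyl case carries a reaction energy of -59.6 kcal/mol in electronic energy between the separate, relaxed molecules of the two sides at ωB97M-V/def2-TZVP//B3LYP-D3(BJ)/def2-SVP in the gas phase for the tert-butyl member. Next stands a reaction energy of -60.8 kcal/mol in electronic energy between the separate, relaxed molecules of the two sides at ωB97M-V/def2-TZVP//B3LYP-D3(BJ)/def2-SVP in the gas phase for the ethyl member. Then comes a reaction energy of -60.4 kcal/mol in electronic energy between the separate, relaxed molecules of the two sides at ωB97M-V/def2-TZVP//B3LYP-D3(BJ)/def2-SVP in the gas phase for the isopropyl member. The ethoxy case closes the list with a reaction energy of -63.1 kcal/mol in electronic energy between the separate, relaxed molecules of the two sides at ωB97M-V/def2-TZVP//B3LYP-D3(BJ)/def2-SVP in the gas phase for the ethoxy member.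

That leaves the transition state itself, and a comparison there needs a definition: the bond orders are of Wiberg's kind, in the IAO basis, at B3LYP-D3(BJ)/def2-SVP. Where on the path does it stand? The transition state is early in all five members. How do the two breaking bonds share the work in a single structure? In the methoxymethyl case, C7-N11 stands at 24% of its change in bond order at the transition state of the methoxymethyl member, and N2-C4 stands at 22% of its change in bond order.

What do the lengths add for that same structure? N2-C4 at the transition state of the methoxymethyl member, 1.67 Å, is shorter than C7-N11, 1.71 Å. Does the tert-butyl structure show a gap between its two lengths? C7-N11 at the transition state of the tert-butyl member, 1.70 Å, and N2-C4, 1.68 Å, are about the same. And the ethyl structure? C7-N11 at the transition state of the ethyl member, 1.70 Å, and N2-C4, 1.67 Å, are about the same. The ethoxy structure has oxygen on the ring, and its two lengths still have to be checked: C7-N11 at the transition state of the ethoxy member, 1.69 Å, and N2-C4, 1.67 Å, are about the same.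

One measure of evenness remains, and each member has its own value. The calculation reports a synchronicity of 0.95 at the transition state of the methoxymethyl member, a synchronicity of 0.96 at the transition state of the tert-butyl member and a synchronicity of 0.96 at the transition state of the ethyl member. The remaining two structures have a synchronicity of 0.96 at the transition state of the isopropyl member and a synchronicity of 0.96 at the transition state of the ethoxy member. What does this mean for the two breaking bonds, taken as a pair? At the transition state of the methoxymethyl member, C7-N11 and N2-C4 are about equally far along. For the structure with oxygen on the ring, C7-N11 and N2-C4 are about equally far along at the transition state of the ethoxy member.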